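`CC(C)(C)[S@:4](=[O:6])[S:9][CH2:8]c1cc(F)cc(F)c1>>CC(C)(C)[S:4][OH:6].Fc1cc(F)cc([CH:8]=[S:9])c1`

`CC(C)(C)[S@@:4](=[O:6])[S:9][CH2:8]c1c(F)c(F)c(F)c(F)c1F>>CC(C)(C)[S:4][OH:6].Fc1c(F)c(F)c([CH:8]=[S:9])c(F)c1F`

Each of the two reactions drawn here, read from left to right, is a syn elimination of a thiosulfinate over five centres, giving a thiocarbonyl compound and a sulfenic acid.

The single change between the two structures is the aryl group on C8: the 3,5-difluorophenyl member has a phenyl ring with fluorine on its two meta carbons, and the pentafluorophenyl member has one with fluorine on both ortho carbons, both meta carbons and the para carbon. Each reactant is a thiosulfinate. Its S4 carries a tert-butyl group and a doubly bonded oxygen, O6, and is singly bonded to a second sulfur, S9. S9 is bonded to C8, a methylene carbon that holds H8 and the aryl group. The same bond changes are drawn for both reactions. The H8-O6 bond forms, while the H8-C8 and S9-S4 bonds break. C8-S9 rises to a double bond, and S4-O6 drops to a single bond. The reacting atoms H8, O6, S4, S9 and C8 form a ring of five atoms at the transition state. The changed group stands directly on C8, an atom of that ring, and the aryl carbons are not part of it. The products are the sulfenic acid, which is common to both reactions and has the tert-butyl group on S4 and the former H8 on O6, and a thiocarbonyl compound that keeps the aryl group and one hydrogen on C8.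

The zero of both barriers is the reactant at its lowest located minimum; the geometries come from B3LYP-D3(BJ)/def2-SVP for both kinds of energy, the harmonic frequencies from the same level; the barriers are given at B3LYP-D3(BJ)/def2-SVP, in the gas phase, all of them; which barrier is the lower is said only for gaps over 1.0 kcal/mol; 298.15 K and 1 atm, ideal gas, are the conditions of the free energies. The 3,5-difluorophenyl member's barrier stands at 14.5 kcal/mol and the pentafluorophenyl member's at 14.9 kcal/mol in electronic energy, a gap of 0.4 kcal/mol: too close to call. In free energy the barrier is 11.5 kcal/mol for the 3,5-difluorophenyl member and 12.9 kcal/mol for the pentafluorophenyl member; between the two lies a gap of 1.4 kcal/mol, the 3,5-difluorophenyl member being the lower. The 3,5-difluorophenyl member's barrier moves by -3.0 kcal/mol from electronic energy to free energy, the pentafluorophenyl member's by -2.0 kcal/mol; the gap between the two, counted as the pentafluorophenyl member's barrier less the 3,5-difluorophenyl member's, changes from +0.4 kcal/mol to +1.4 kcal/mol, by 1.0 kcal/mol. Among 79 counted pairs that 61 reactions of the class form, the sizes of the moves have these medians: 3.1 kcal/mol for a barrier, 0.4 kcal/mol for a gap; for eight of ten gaps the move is 0.7 kcal/mol or less; the order that is called in electronic energy, in 40 pairs, stands in free energy in 31, is turned round in none and is too close to call in 9; the count takes in this pair too. As for a further pair of this class, the gap in free energy is usually found within 0.7 kcal/mol of the gap in electronic energy; against a gap's 0.4 kcal/mol, a barrier's own median move is 3.1 kcal/mol: twice as much or more; how true the harmonic treatment is lies outside these numbers. Here the gap moves by 1.0 kcal/mol, which is beyond the allowance of 0.7 kcal/mol; and an order that cannot be called in electronic energy is called in free energy: the lower barrier is the 3,5-difluorophenyl member's.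

How often such an estimate holds was counted on some computed cases of the class; for further cases it may hold less often.

Oxidised sulfur needs a larger basis than def2-SVP. B3LYP-D3(BJ)/def2-SVP puts the electronic barriers too low: on the same geometries ωB97M-V/def2-TZVP gives 23.9 kcal/mol for the 3,5-difluorophenyl member and 24.0 kcal/mol for the pentafluorophenyl member.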